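Read the reaction as drawn and note which groups sit on the reacting atoms: `COC(OC)[C:1](=[C:6]=[O:3])[C:2](C)=[O:4].CO[C:8]#[CH:5]>>COC(OC)[c:1]1[c:6](=[O:3])[cH:5][c:8](OC)[o:4][c:2]1C`. As drawn, from left to right, this step is a [4+2] cycloaddition of an alpha-oxoketene with an alkyne to a 4H-pyran-4-one.

Start with the alpha-oxoketene. Its C1 carries three things: a dimethoxymethyl group, the ketene carbon C6 through a double bond, and the carbonyl carbon C2 through a single bond. C6 holds O3 through a double bond and carries nothing else. C2 bears a methyl group and is double-bonded to O4. Read along the chain and you have four atoms in a row, O4, C2, C1 and C6, with a double bond at each end of the row.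

What about the alkyne? It has two carbons joined by a triple bond: C8 bears a methoxy group, and C5 bears a hydrogen. These two carbons are what the row of four takes up.

Which end goes to which? O4 ends up on C8, the carbon with the methoxy group, and C6 ends up on C5, the carbon with the hydrogen. So two bonds form, O4-C8 and C6-C5, and each joins the two molecules. What happens to the bonds in between? O4-C2 drops to a single bond, C1-C6 drops to a single bond, C2-C1 rises to a double bond, and the triple bond C8-C5 becomes a double bond.

The new ring has six members, with O4 as its one ring oxygen. In it, C6 bears O3 as a ketone oxygen, C1 keeps the dimethoxymethyl group, C2 the methyl group, C8 the methoxy group and C5 its hydrogen.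

Both barriers are electronic energies in the gas phase, counted from the separated molecules, on geometries from B3LYP-D3(BJ)/def2-SVP. This step's barrier is 13.6 kcal/mol at M06-2X/def2-TZVP and 13.2 kcal/mol at ωB97M-V/def2-TZVP: it moves by -0.4 kcal/mol. That move has a median of -1.0 kcal/mol in its class (127 steps computed alike) and runs from -1.6 kcal/mol to -0.3 kcal/mol in eight of ten: this step lies inside that span. In eight of ten or more of these steps the class's median, added to the barrier at M06-2X/def2-TZVP, gave the barrier at ωB97M-V/def2-TZVP to within 0.7 kcal/mol: on a next step of the class computed alike allow for that much. For this step the sum is 12.6 kcal/mol and the barrier at ωB97M-V/def2-TZVP 13.2 kcal/mol: 0.6 kcal/mol apart, within the allowance; taken as it is, the barrier at M06-2X/def2-TZVP misses that at ωB97M-V/def2-TZVP by 0.4 kcal/mol; this step is one of the 127 steps counted.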